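`CO[C@@H]1[C@@H]([N+](=O)[O-])[C@H:5]2[CH:4]=[N:3][C@:1]1(C)[N:6]=[N:9]2`

Notes to self on this nitrogen loss. C1 carries a methyl group and is bonded to N3, N6 and the ring carbon bearing the methoxy group. C5 carries one hydrogen and is bonded to N9, C4 and the ring carbon bearing the nitro group. So C1 and C5 are linked three ways: through N6 and N9, through N3 and C4, and through the two substituted carbons. Both the N6-N9 link and the C4-N3 link are drawn double.

The step as drawn: `CO[C@@H]1[C@@H]([N+](=O)[O-])[C@H:5]2[CH:4]=[N:3][C@:1]1(C)[N:6]=[N:9]2>>CO[C@@H]1[C@@H]([N+](=O)[O-])[CH:5]=[CH:4][N:3]=[C:1]1C.[N:9]#[N:6]`

C1-N6 and N9-C5 break. C1-N3 rises to a double bond, C5-C4 rises to a double bond, and C4-N3 drops to a single bond. N6-N9 leaves as the triple bond of `N#N`, and the ring left behind is `CO[C@H]1C(C)=NC=C[C@@H]1[N+](=O)[O-]`.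

The step drawn here, read from left to right, is a retro-Diels-Alder loss of dinitrogen from the bicyclic adduct of an azine and an alkene.

From the structures alone, the forecaster judged the two breaking bonds to be unequal. Loosening C1-N6 should build up partial cationic character at C1. The methyl group and the new double bond to N3 should help carry that charge. The nitro group on the carbon next to C5 should disfavour charge build-up at C5. The forecaster expected C1-N6 to be stretched further than N9-C5 and to be the bond further along. The forecaster reasoned that the methoxy and nitro groups would act only through mild inductive effects. The forecaster judged the barrier by comparison with other azo-bridged bicyclic systems. A conjugated product should lower it slightly.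

Now the geometry. The calculation starts from C1-N6 measuring 1.52 Å at the reactant end of the path and N9-C5 measuring 1.52 Å. The optimised saddle point has C1-N6 at 1.76 Å and N9-C5 at 1.85 Å at the transition state.

The forecast of 2.10 Å for C1-N6 is 0.34 Å longer than the calculated value. The forecast of 1.90 Å for N9-C5 is 0.05 Å longer than the calculated value and counts as a hit.

How far has each bond come? Bond orders are Wiberg bond orders in the IAO basis and charges are IAO charges, at B3LYP-D3(BJ)/def2-SVP. At the saddle point the two bonds stand at C1-N6 with a bond order of 0.61 at the transition state and N9-C5 with a bond order of 0.57. C1-N6 has covered 33% of the way to its product bond order, and N9-C5 has covered 38% of the way to its product bond order. The pair has a synchronicity of 0.93 at the transition state. The blind forecast that C1-N6 would be further along than N9-C5 at the transition state does not hold: at the transition state, N9-C5 and C1-N6 are about equally far along.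

The ring bonds at the same point are C1-N3 with a bond order of 1.21 at the transition state, C5-C4 with a bond order of 1.22 and C4-N3 with a bond order of 1.62. The departing nitrogen pair has N6-N9 with a bond order of 2.32.

Where on the path does that sit? The two breaking bonds have made 36% of their change in bond order on average. Read along the whole path, the transition state is early, and the path has a single stage.

Next, the height. Unless something else is named, an energy here is a free energy (harmonic, 1 M) at ωB97M-V/def2-TZVP on geometries from B3LYP-D3(BJ)/def2-SVP in the gas phase and a barrier is counted from the minimum at the reactant end of the path. The climb to the saddle point comes out as a 7.3 kcal/mol barrier above the minimum at the reactant end of the path, in free energy (harmonic, 1 M) at ωB97M-V/def2-TZVP//B3LYP-D3(BJ)/def2-SVP in the gas phase. The blind forecast of 27.0 kcal/mol for the barrier in free energy (harmonic, 1 M) above the minimum at the reactant end of the path at ωB97M-V/def2-TZVP//B3LYP-D3(BJ)/def2-SVP in the gas phase lies 19.7 kcal/mol over the calculated value.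

A check on the medium: at B3LYP-D3(BJ)/def2-SVP, in electronic energy, the SMD (solvation model based on density) continuum model of acetonitrile in place of the gas phase raises the barrier, counted from the reactant at its lowest located minimum, by 1.7 kcal/mol.

The step ends at a reaction energy of -45.1 kcal/mol between the minima at the two ends of the path, in free energy (harmonic, 1 M) at ωB97M-V/def2-TZVP//B3LYP-D3(BJ)/def2-SVP in the gas phase.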